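Only the structures were open to the forecaster: `c12ccccc2[C@@H](CC1=O)C(=O)NCCC[N:4](CC([C@@H]1[C@H]2CC[C@H](C2)C1)=O)CCC[CH2:1][Br:2]>>C1CC[N+:4](CC(=O)[C@@H]2[C@H]3CC[C@H](C3)C2)([CH2:1]1)CCCNC(=O)[C@@H]1CC(=O)c2ccccc12.[Br-:2]`. The bonds that change were given as well, N4-C1 forming and C1-Br2 breaking. Every number of the calculation stayed hidden from it. In the reactant N4 is a neutral tertiary amine nitrogen with three carbon substituents: a propyl chain attached to the amide nitrogen, a butyl chain bearing Br2 on its terminal carbon C1, and a methylene group joined to a ketone carbonyl on a bicyclic carbon frame. The product carries a five-membered ring that contains a positively charged nitrogen, and bromide stands apart as an anion. What happens here is a ring closure in which an amine displaces bromide from its own chain.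

The forecaster reasoned that turning a neutral molecule into a cation and a bromide anion separates charge, and that this should push the barrier up. It reasoned that the carbonyl-bearing methylene group makes the nitrogen a poorer nucleophile, which should raise the barrier slightly. It expected a small further cost because the nitrogen, C1 and bromine could not lie on one line in the closing ring. The forecaster pictured the amide hydrogen reaching back toward the departing bromide, and it argued that this contact should bring the barrier down if the reactant lacked it. The forecaster balanced these effects and concluded that the barrier should sit below that of a charge-separating substitution with no internal help. It expected the carbon-bromine bond to be strongly stretched at the saddle point, with marked ionic character. The forecaster expected the forming N4-C1 bond to remain somewhat longer than its final length.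

The source of the energies and coordinates is OrbMol v2, which is a neural network potential. The measure is gas-phase electronic energy, from the path's first minimum, save where noted. For the ring closure as a whole the computation shows a -2.5 kcal/mol reaction energy between the path's two minima, where the products lie together as an ion pair. The climb comes out as a barrier of 25.2 kcal/mol. The blind forecast of 23.0 kcal/mol for the barrier lay 2.2 kcal/mol too low. The path was followed from a single starting conformer.

The bond orders are Wiberg values, by GFN2-xTB. The two changing bonds carry N4-C1 with a bond order of 0.36 in the transition state and C1-Br2 with a bond order of 0.52. The loss of bromide shows in C1-Br2 measuring 1.95 Å at the reactant end, set beside C1-Br2 measuring 2.54 Å in the transition state. The guess of 2.55 Å for C1-Br2 came out 0.01 Å too long. The new bond of the ring appears with N4-C1 measuring 1.53 Å at the product end, set beside N4-C1 measuring 1.99 Å at the transition state. The forecast of 2.05 Å for N4-C1 turned out 0.06 Å too long. The potential imitates ωB97M-V/def2-TZVPD.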